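`O=C1CC[N+:1](=[CH2:3])[N-:2]1.C1CC1[CH:4]=[CH2:7]>>O=C1CC[N:1]2[CH2:3][CH2:7][C@H:4](C3CC3)[N:2]12`

`O=C1CC[N+:1](=[CH2:3])[N-:2]1.CC(=O)N[CH:4]=[CH2:7]>>CC(=O)N[C@H:4]1[N:2]2C(=O)CC[N:1]2[CH2:3][CH2:7]1`

Taken from left to right as drawn, each of the two reactions is a 1,3-dipolar cycloaddition of an azomethine imine to an alkene.

The single change between the two reactions is the group on C4: a cyclopropyl group in the cyclopropyl member, an acetamido group in the acetamido member. On the left-hand side of each stand two molecules. One, common to both members, is the azomethine imine, a five-membered ring that bears a carbonyl group. Its N1 carries a positive formal charge and is doubly bonded to the exocyclic carbon C3; its N2 carries a negative formal charge. The other molecule is the alkene, in which C4 is doubly bonded to the terminal carbon C7. On the right-hand side of each stands one neutral molecule, made of two five-membered rings that share a nitrogen-nitrogen bond. Two bonds form: C3-C7 and N2-C4. C3-N1 drops to a single bond, C7-C4 drops to a single bond, and the formal charges on N1 and N2 are gone. The new ring runs through N1, C3, C7, C4 and N2. On both sides the changed group sits directly on C4, an atom whose bonds change: on the left C4 is an alkene carbon, on the right a ring carbon bonded to N2 and C7. The cyclopropyl member attaches the group through a cyclopropyl ring carbon, the acetamido member through the amide nitrogen.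

Both reaction energies are defined alike: the difference between the separate, relaxed molecules of the two sides, with the left-hand side subtracted; the same structures, those optimised at B3LYP-D3(BJ)/def2-SVP, are used at both levels; lower means more negative or less positive, and a lower member is named only where the two differ by more than 1.0 kcal/mol; the reaction energies compared are electronic ones, for the gas phase. Taken at B3LYP-D3(BJ)/def2-SVP, the reaction energy is -45.5 kcal/mol in the cyclopropyl member's case and -40.3 kcal/mol in the acetamido member's, so that the cyclopropyl member lies 5.2 kcal/mol lower. The cyclopropyl member's reaction energy at ωB97M-V/def2-TZVP amounts to -47.5 kcal/mol, the acetamido member's to -43.1 kcal/mol, so that the cyclopropyl member lies 4.4 kcal/mol lower. Run the acetamido member's reaction forwards and the cyclopropyl member's backwards, on paper: the energy of that exchange is the acetamido member's reaction energy less the cyclopropyl member's. The cyclopropyl member's reaction energy shifts by -2.0 kcal/mol between B3LYP-D3(BJ)/def2-SVP and ωB97M-V/def2-TZVP; the acetamido member's shifts by -2.8 kcal/mol; the difference reads +5.2 kcal/mol at B3LYP-D3(BJ)/def2-SVP and +4.4 kcal/mol at ωB97M-V/def2-TZVP and so changes by 0.8 kcal/mol. In this class, where 288 pairs of 303 reactions are counted, this change of level shifts a reaction energy by 2.0 kcal/mol and the difference within a pair by 0.5 kcal/mol, median sizes; in eight pairs out of ten the difference changes by at most 1.0 kcal/mol; 200 pairs can be ranked at B3LYP-D3(BJ)/def2-SVP, and at ωB97M-V/def2-TZVP the ranking is unchanged in 180, reversed in none and lost, as too close, in 20; this pair is one of the pairs counted for the class. For one more pair from the class, take the difference at ωB97M-V/def2-TZVP to be its value at B3LYP-D3(BJ)/def2-SVP: within 1.0 kcal/mol of that value eight times out of ten; the ranking is kept in 180 of 200 ranked pairs; a difference changes by 0.5 kcal/mol in the median, a reaction energy on its own shifts by 2.0 kcal/mol: at least twice as much; the 1.0 kcal/mol reflects how the differences scatter, not how accurate either level is. This pair: a change of 0.8 kcal/mol in the difference, within the 1.0 kcal/mol that covers eight pairs in ten; at B3LYP-D3(BJ)/def2-SVP as at ωB97M-V/def2-TZVP, the lower reaction energy belongs to the cyclopropyl member.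

How often such an estimate holds was counted on some computed cases of the class; for further cases it may hold less often.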